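The bonds to make in `CC(=O)/[CH:5]=[CH:1]/[CH:4]=[CH2:8].c1cc(C[CH:9]=[O:3])co1>>CC(=O)[C@H:5]1[CH:1]=[CH:4][CH2:8][O:3][C@H:9]1Cc1ccoc1` are C5-C9 and C8-O3, and you can count the new ring at once: C5, C1, C4, C8, O3 and C9, six atoms. What else has to change? C9-O3 drops to a single bond, C5-C1 and C4-C8 drop to single bonds, and C1-C4 rises to a double bond. Now take the partner without the group: the plain diene `[CH2:5]=[CH:1][CH:4]=[CH2:8]` meets the same aldehyde, `[O:3]=[CH:9]Cc1ccoc1`. The one change is an acetyl group in place of a hydrogen on C5, and C5 is an atom that gains a bond, the new one to C9. What does that group do to the barrier? And what does it do to each new bond at the transition state? You want both answers in hand.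

A word on the energies: unless something else is named, an energy here is an electronic energy at ωB97M-V/def2-TZVP on geometries from B3LYP-D3(BJ)/def2-SVP in the gas phase and a barrier is counted from the separated molecules. In the calculation, going from the hydrogen member to the acetyl member lowers the barrier in electronic energy above the separated molecules at ωB97M-V/def2-TZVP//B3LYP-D3(BJ)/def2-SVP in the gas phase by 2.0 kcal/mol, from 24.7 kcal/mol to 22.7 kcal/mol.

Now go to the saddle point of each member, where the reacting atoms form a ring of six atoms. Where on the path does it sit? The transition state is central in both members. The acetyl group stands on C5. Start, then, with C5-C9. How long is it? In the optimised structures, C5-C9 at the transition state of the acetyl member, 2.13 Å, is longer than that bond at the transition state of the hydrogen member, 2.04 Å. The next question needs a definition: the bond orders are of Wiberg's kind, in the IAO basis, at B3LYP-D3(BJ)/def2-SVP. How far has C5-C9 come? The share of its change in bond order that C5-C9 has made at the transition state of the hydrogen member, 48%, and that at the transition state of the acetyl member, 44%, are about the same.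

Then turn to C8-O3, at the other end of the diene from the acetyl group, where the terminal carbon meets the aldehyde oxygen. How long is this one? C8-O3 at the transition state of the hydrogen member, 2.03 Å, is longer than that bond at the transition state of the acetyl member, 1.92 Å. And its share of the change? The share of its change in bond order that C8-O3 has made at the transition state of the hydrogen member, 37%, is smaller than that at the transition state of the acetyl member, 44%.

Where does the step end? By the computed energies, the reaction energy in electronic energy between the separate, relaxed molecules of the two sides at ωB97M-V/def2-TZVP//B3LYP-D3(BJ)/def2-SVP in the gas phase for the acetyl member, -25.8 kcal/mol, is higher than that for the hydrogen member, -28.2 kcal/mol. A second pair of barriers belongs here, for you to set beside the first: the barrier in electronic energy above the separated molecules at B3LYP-D3(BJ)/def2-SVP in the gas phase for the hydrogen member, 19.2 kcal/mol, is higher than that for the acetyl member, 16.9 kcal/mol.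

And the C5-C9 distance at the transition state: does it go along with the barrier?

In this pair the lower barrier in electronic energy above the separated molecules at ωB97M-V/def2-TZVP//B3LYP-D3(BJ)/def2-SVP in the gas phase goes with the longer C5-C9 distance at the transition state.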